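In the step `COC[C:8](C1CCC1)=[O+:7][BH3-:1]>>COC[C@@H:8](C1CCC1)[O:7][BH2:1]`, the bond H1-C8 has to be made and the bond B1-H1 has to be broken: what do the structures show at these atoms, and what barrier does the calculation give for the step?

The step drawn here, read from left to right, is a hydride shift from boron to carbon in the Lewis adduct of a borane and a carbonyl compound.

The reactant, `[BH3-:1][O+:7]=[C:8](COC)C1CCC1`, is one neutral molecule that carries two formal charges. B1 bears three hydrogens, H1 among them, and the oxygen O7, and it carries the formal negative charge. O7 is joined to B1 by a single bond and to C8 by a double bond, and it carries the formal positive charge. C8 is the carbonyl carbon, and besides O7 it bears two groups. One is a methoxymethyl group, attached through its methylene carbon. The other is a cyclobutyl group, a saturated ring of four carbons attached through one ring carbon. Neither group takes part in the bond changes as drawn. B1 and C8 have no bond to each other, and O7 stands between them. H1 therefore starts on B1 and ends on C8, across that oxygen. As H1-C8 forms and B1-H1 breaks, C8-O7 drops to a single bond.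

In the product, `COC[C@@H:8](C1CCC1)[O:7][BH2:1]`, both formal charges are gone. C8 now bears the former H1, O7 and the two untouched groups; these are four different substituents, and the centre is drawn with a defined configuration. O7 links C8 to B1 by single bonds, and B1 bears two hydrogens.

Barriers from the reactant at its lowest located minimum, in electronic energy, in the gas phase, on geometries optimised at B3LYP-D3(BJ)/def2-SVP. This step's barrier reads 18.7 kcal/mol at B3LYP/def2-SVP and 17.0 kcal/mol at B3LYP-D3(BJ)/def2-SVP, a move by -1.7 kcal/mol. Eight of ten of the 120 steps of its class computed alike show a move between -1.9 kcal/mol and -0.5 kcal/mol, with a median of -1.0 kcal/mol: this step lies inside that span. In eight of ten or more of these steps the class's median, added to the barrier at B3LYP/def2-SVP, gave the barrier at B3LYP-D3(BJ)/def2-SVP to within 0.9 kcal/mol: on a next step of the class computed alike allow for that much. This step's own sum, 17.7 kcal/mol, misses its barrier at B3LYP-D3(BJ)/def2-SVP by 0.7 kcal/mol: within the allowance; taken as it is, the barrier at B3LYP/def2-SVP misses that at B3LYP-D3(BJ)/def2-SVP by 1.7 kcal/mol; this step is itself among the 120 steps counted.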